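Next to the reacting atoms in `C=[C:8]([CH:5]=[CH2:2])[C:7](C)(C)[CH3:6]>>C[C:7](C)=[CH2:6].C=[C:8]=[CH:5][CH3:2]` sit two methyl groups on C7 and a terminal methylene on C8. A carbon-hydrogen bond forms, a carbon-carbon bond breaks, a carbon-hydrogen bond breaks, two carbon-carbon single bonds become double bonds and a carbon-carbon double bond becomes a single bond: this step and the other members of its class, steps that start from one molecule, taken from two public data sets and computed anew, share this pattern of bonds. The sorting looks at the changing bonds and at which of them share an atom, at nothing beyond in the molecule; the members hold up to 10 non-hydrogen atoms.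

The reactant, `[CH2:2]=[CH:5][C:8](=C)[C:7](C)(C)[CH3:6]`, is a butadiene with a tertiary butyl group on one of its inner carbons. That inner carbon is C8, joined by a double bond to the methylene, by a single bond to C5 and by a single bond to C7. C5 carries one hydrogen and a double bond to C2, the methylene end of the vinyl unit. C7 is the quaternary carbon of the tertiary butyl group, and C6 is its third methyl carbon, the one that holds H6. The C6-H6 bond breaks and the C2-H6 bond forms, which hands H6 across from one end of the chain to the other. The C7-C8 bond breaks in the same step, and the one molecule comes apart into two. At the saddle point H6, C2, C5, C8, C7 and C6 form a ring of six atoms. C7-C6 rises to a double bond, which gives isobutene, `C=C(C)C`. C8-C5 rises to a double bond and C5-C2 drops to a single bond, which gives methylallene, `C=[C:8]=[CH:5][CH3:2]`, where C8 bears two double bonds and C2 is a methyl carbon.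

Barriers from the minimum at the reactant end of the path, in electronic energy, in the gas phase, on geometries optimised at B3LYP-D3(BJ)/def2-SVP. 65.7 kcal/mol at B3LYP-D3(BJ)/def2-SVP, 73.8 kcal/mol at ωB97M-V/def2-TZVP: this step's barrier moves by +8.1 kcal/mol between the two. In its class, 50 steps computed alike, the same change comes to +6.9 kcal/mol in the median and to between +5.2 kcal/mol and +10.1 kcal/mol in eight of ten: this step lies inside that span. The barrier at ωB97M-V/def2-TZVP of a next step computed alike is estimated by its barrier at B3LYP-D3(BJ)/def2-SVP with the class's median added, give or take 3.2 kcal/mol: eight of ten or more of the counted steps lay inside. With nothing added this step's barriers at B3LYP-D3(BJ)/def2-SVP and at ωB97M-V/def2-TZVP lie 8.1 kcal/mol apart; once the median is added the distance is 1.2 kcal/mol (the sum: 72.6 kcal/mol): within the allowance. The 50 steps counted include this step.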